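`Brc1ccc(-c2c[c:7]([O:3][CH2:5][CH:6]=[CH2:9])[cH:1][cH:2][cH:4]2)cc1`

C1-C9 has to form and O3-C5 has to break, and you can read both off the reaction as drawn: `Brc1ccc(-c2c[c:7]([O:3][CH2:5][CH:6]=[CH2:9])[cH:1][cH:2][cH:4]2)cc1>>Brc1ccc(C2=C[C:7](=[O:3])[C@H:1]([CH2:9][CH:6]=[CH2:5])[CH:2]=[CH:4]2)cc1`. What do you see on the left? O3 links the ring carbon C7 to a chain of three carbons, C5, C6 and C9, with a double bond between C6 and C9. C1 is a ring neighbour of C7. And on the right? C9 is now bonded to C1, C1 still carries its hydrogen, and O3 is a carbonyl oxygen on C7. So the chain has crossed over: C5-C6 rises to a double bond, C6-C9 drops to a single bond, C7-O3 rises to a double bond and C1-C7 drops to a single bond. Round the ring, C1-C2 drops to a single bond and C2-C4 rises to a double bond. The bromophenyl group stays on the ring carbon joined to C4.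

The step drawn here, read from left to right, is a Claisen-type [3,3]-sigmatropic rearrangement of an allyl vinyl or allyl aryl ether, sulfide or amine.

At the saddle point, C1, C7, O3, C5, C6 and C9 form a ring of six atoms with a chair shape.

Now you have three questions. How high is the barrier? From where do you count it? And how far does the number move when you change the level on the same geometries?

You need a convention here: energies are given in electronic energy at ωB97M-V/def2-TZVP//B3LYP-D3(BJ)/def2-SVP in the gas phase, unless something else is named, and a barrier is counted from the reactant at its lowest located minimum. For this step the calculation gives a 40.7 kcal/mol barrier in electronic energy above the reactant at its lowest located minimum at ωB97M-V/def2-TZVP//B3LYP-D3(BJ)/def2-SVP in the gas phase.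

Is there a second starting point? There is, and from it the climb comes to a 40.6 kcal/mol barrier in electronic energy above the minimum at the reactant end of the path at ωB97M-V/def2-TZVP//B3LYP-D3(BJ)/def2-SVP in the gas phase.

Next, keep the structures and swap the method. With the saddle point and the minima on both sides kept as optimised at B3LYP-D3(BJ)/def2-SVP, the barrier in electronic energy above the reactant at its lowest located minimum in the gas phase comes to 34.8 kcal/mol at B3LYP-D3(BJ)/def2-SVP, 32.8 kcal/mol at B3LYP-D3(BJ)/6-31G(d), 42.8 kcal/mol at ωB97X-D/def2-SVP and 40.7 kcal/mol at ωB97M-V/def2-TZVP.

Now compare these with the level of the geometries, one at a time. Take the first pair: in electronic energy in the gas phase, the change from B3LYP-D3(BJ)/def2-SVP to B3LYP-D3(BJ)/6-31G(d)//B3LYP-D3(BJ)/def2-SVP lowers the barrier, counted from the reactant at its lowest located minimum, by 2.0 kcal/mol. Then take the second pair: in electronic energy in the gas phase, the change from B3LYP-D3(BJ)/def2-SVP to ωB97X-D/def2-SVP//B3LYP-D3(BJ)/def2-SVP raises the barrier, counted from the reactant at its lowest located minimum, by 8.0 kcal/mol.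

Where does the step lead? The path ends with a reaction energy in electronic energy between the minima at the two ends of the path at ωB97M-V/def2-TZVP//B3LYP-D3(BJ)/def2-SVP in the gas phase that comes to 11.0 kcal/mol. The geometry's own level has a reaction energy in electronic energy between the minima at the two ends of the path at B3LYP-D3(BJ)/def2-SVP in the gas phase that comes to 12.4 kcal/mol.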